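A synthetic chemist reads the drawing first, and that is where I start. At the reactant end of the path there are two molecules, `O=CC#[N+][S-]` and `C=CC(=O)c1ccco1`. The step as drawn is `O=C[C:1]#[N+:8][S-:9].O=C(c1ccco1)[CH:3]=[CH2:2]>>O=C[C:1]1=[N:8][S:9][C@@H:3](C(=O)c2ccco2)[CH2:2]1`. As drawn, from left to right, this step is a 1,3-dipolar cycloaddition of a nitrile sulfide to an alkene.

In the sulfur-bearing molecule a formyl group sits on C1, C1 is triple-bonded to N8, and N8 carries S9. The drawing puts a formal plus on N8 and a formal minus on S9. In the ketone, C2 is a bare methylene end, double-bonded to C3, and C3 carries a carbonyl group whose other side is a furan ring.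

Two bonds form: C1-C2 and S9-C3. C2-C3 drops to a single bond. C1-N8 is drawn triple on the left and double on the right. The product carries a five-membered ring with one nitrogen and one sulfur in it. Going round that ring one meets C1, N8, S9, C3 and C2. The formyl group stays on C1, the ketone stays on C3, and the furan ring is drawn the same on both sides. C3 ends up with four different neighbours: S9, C2, a hydrogen and the ketone carbon.

What follows is electronic energy at B3LYP-D3(BJ)/def2-SVP in the gas phase wherever nothing else is named, with each barrier counted from the complex of the two partners. Bond orders are Wiberg bond orders in the IAO basis and charges are IAO charges.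

The pairs of atoms to watch are C1 with C2 and S9 with C3: at 2% of the stretch of the path in which the bonds change the electronic energy at B3LYP-D3(BJ)/def2-SVP in the gas phase is 4.4 kcal/mol above the complex of the two partners, with C1-C2 at 2.61 Å (bond order 0.07), S9-C3 at 3.17 Å (0.05).

Where does the transition state lie? The transition state comes at 22% of the stretch of the path in which the bonds change. How far have the bond changes come there? Judged by how far the bond changes have come, the transition state is early. How high is the climb to it? The calculation gives a 6.0 kcal/mol barrier in electronic energy above the complex of the two partners at B3LYP-D3(BJ)/def2-SVP in the gas phase, and beside it stands a 9.3 kcal/mol barrier in electronic energy above the complex of the two partners at ωB97M-V/def2-TZVP//B3LYP-D3(BJ)/def2-SVP in the gas phase. The path runs in one stage.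

Then the same two pairs come into view again, C1 with C2 and S9 with C3: at 99% of the stretch of the path in which the bonds change the electronic energy at B3LYP-D3(BJ)/def2-SVP in the gas phase is 35.8 kcal/mol below the complex of the two partners, with C1-C2 at 1.51 Å (bond order 0.98), S9-C3 at 2.09 Å (0.83).

The point at 99% of that stretch is not the path's end: its energy stands 5.8 kcal/mol above the minimum at the product end of the path. The step has a -41.6 kcal/mol reaction energy in electronic energy between the minima at the two ends of the path at B3LYP-D3(BJ)/def2-SVP in the gas phase. B3LYP-D3(BJ)/def2-SVP puts this step's reaction energy too high: on the same geometries ωB97M-V/def2-TZVP gives -52.1 kcal/mol.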